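`FC(F)(F)[C:1]([CH:7]=[CH2:3])=[O:2].C[C:9](c1c(F)c(F)c(F)c(F)c1F)=[CH2:4]`

What sits on the reacting atoms? C1 carries O2 as a carbonyl oxygen, bears a trifluoromethyl group and is joined to the vinyl unit of C7 and C3. In the other molecule C9 bears a methyl group and a pentafluorophenyl ring, and C4 is a bare methylene end. The reaction as drawn is `FC(F)(F)[C:1]([CH:7]=[CH2:3])=[O:2].C[C:9](c1c(F)c(F)c(F)c(F)c1F)=[CH2:4]>>C[C@:9]1(c2c(F)c(F)c(F)c(F)c2F)[O:2][C:1](C(F)(F)F)=[CH:7][CH2:3][CH2:4]1`.

As drawn, from left to right, this step is a hetero-Diels-Alder reaction of a heterodiene with an alkene.

Which bonds must change? C3-C4 forms and O2-C9 forms, and a six-membered ring closes. C1-C7 rises to a double bond. C1-O2 drops to a single bond, C3-C7 drops to a single bond and C4-C9 drops to a single bond.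

What might one look for from the structures alone? The forecaster reasoned that the trifluoromethyl group should pull density out of the heterodiene and lower its empty orbital. It expected the methyl group and the aryl ring to raise the filled orbital of the alkene, though the five fluorines should blunt that donation. The forecaster judged that the barrier should be that of a moderately activated reaction between neutral partners. It expected somewhat more than the easiest cases need, because the pentafluorophenyl group should weaken the alkene as a donor and the quaternary centre should cost something. The forecaster reasoned that trading pi bonds for sigma bonds and closing a ring should be clearly downhill. It expected a carbon-oxygen closure to give less than an all-carbon one, and the quaternary centre should subtract further.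

How high is the barrier? For everything that comes now, the level is ωB97M-V/def2-TZVP//B3LYP-D3(BJ)/def2-SVP in the gas phase, the energies are given in electronic energy and a barrier is counted from the separated molecules, unless something else is named. The transition state computed for this step is the exo one. Endo and exo go by the alkene's methyl group here, and not by its aryl group. The calculation finds a barrier of 18.0 kcal/mol at ωB97M-V/def2-TZVP//B3LYP-D3(BJ)/def2-SVP in the gas phase, in electronic energy, above the separated molecules. The blind forecast of 20.0 kcal/mol for the barrier in electronic energy above the separated molecules at ωB97M-V/def2-TZVP//B3LYP-D3(BJ)/def2-SVP in the gas phase lies 2.0 kcal/mol over the calculated value and counts as a hit.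

What happens as the bare electronic energy gives way to other kinds of energy? The first stage is a barrier of 19.9 kcal/mol at ωB97M-V/def2-TZVP//B3LYP-D3(BJ)/def2-SVP in the gas phase, in electronic energy with zero-point energy, above the separated molecules. Next stands a barrier of 19.1 kcal/mol at ωB97M-V/def2-TZVP//B3LYP-D3(BJ)/def2-SVP in the gas phase, in enthalpy, above the separated molecules. The free energy of activation is the difference in free energy between the saddle point and the starting state, with thermal motion counted in at a given temperature and pressure. Its first value is a barrier of 34.5 kcal/mol at ωB97M-V/def2-TZVP//B3LYP-D3(BJ)/def2-SVP in the gas phase, in free energy (harmonic, 1 atm), above the separated molecules. A second treatment of the low modes brings a barrier of 35.4 kcal/mol at ωB97M-V/def2-TZVP//B3LYP-D3(BJ)/def2-SVP in the gas phase, in free energy (low modes after Grimme, 1 atm), above the separated molecules. A change of standard state leads to a barrier of 32.6 kcal/mol at ωB97M-V/def2-TZVP//B3LYP-D3(BJ)/def2-SVP in the gas phase, in free energy (harmonic, 1 M), above the separated molecules. The same change on the second treatment leaves a barrier of 33.5 kcal/mol at ωB97M-V/def2-TZVP//B3LYP-D3(BJ)/def2-SVP in the gas phase, in free energy (low modes after Grimme, 1 M), above the separated molecules.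

Where does the count start? So far it has started from the separated molecules. The two partners also form a complex at the reactant end of the path, and that minimum yields a barrier of 25.2 kcal/mol at ωB97M-V/def2-TZVP//B3LYP-D3(BJ)/def2-SVP in the gas phase, in electronic energy, above the complex of the two partners. The same zero also yields a barrier of 27.9 kcal/mol at ωB97M-V/def2-TZVP//B3LYP-D3(BJ)/def2-SVP in the gas phase, in free energy (low modes after Grimme, 1 atm), above the complex of the two partners.

Where does the step lead? The path ends with a -25.4 kcal/mol reaction energy at ωB97M-V/def2-TZVP//B3LYP-D3(BJ)/def2-SVP in the gas phase, in electronic energy, between the minima at the two ends of the path. The geometry level alone shows a -22.5 kcal/mol reaction energy at B3LYP-D3(BJ)/def2-SVP in the gas phase, in electronic energy, between the minima at the two ends of the path. The step also carries a -32.7 kcal/mol reaction energy at ωB97M-V/def2-TZVP//B3LYP-D3(BJ)/def2-SVP in the gas phase, in electronic energy, between the separate, relaxed molecules of the two sides. The blind forecast of -23.0 kcal/mol for the reaction energy in electronic energy between the separate, relaxed molecules of the two sides at ωB97M-V/def2-TZVP//B3LYP-D3(BJ)/def2-SVP in the gas phase lies 9.7 kcal/mol over the calculated value.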